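The ethoxycarbonyl member: `CCOC(=O)[C@H:6]1[CH:4]=[N:8][CH2:2]1>>CCOC(=O)/[CH:6]=[CH:4]\[N:8]=[CH2:2]`. The cyclobutyl member: `C1CC([C@H:6]2[CH:4]=[N:8][CH2:2]2)C1>>C1CC(/[CH:6]=[CH:4]\[N:8]=[CH2:2])C1`. Taken from left to right as drawn, each of the two reactions is a four-electron ring opening of a 1-azetine.

Same in both reactions: the left-hand side is a four-membered ring holding one nitrogen, and the right-hand side is an open chain. Round the ring stand C6, C4, N8 and C2, with C2 bonded back to C6. The chain runs C2, N8, C4, C6, and C2 is a methylene end there. C6-C2 breaks, so the ring is open on the right. C6-C4 rises to a double bond, N8-C2 rises to a double bond, and C4-N8 drops to a single bond. The one changed group sits on C6: an ethoxycarbonyl group in the ethoxycarbonyl member, a cyclobutyl group in the cyclobutyl member. On both sides it stands directly on C6, an atom whose bonds change: a ring carbon on the left, a carbon of the new double bond on the right.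

What is compared throughout is the reaction energy at B3LYP-D3(BJ)/def2-SVP in the gas phase; lower means more negative or less positive, and a lower member is named only where the two differ by more than 1.0 kcal/mol; either member's reaction energy is a difference between the reactant and the product, each at its lowest located minimum: right-hand side less left-hand side; the same structures, optimised at B3LYP-D3(BJ)/def2-SVP, are used for both kinds of energy, and the harmonic frequencies come from that level; free energy is meant at 298.15 K, with each molecule as an ideal gas at 1 atm. The ethoxycarbonyl member has a reaction energy of -10.1 kcal/mol in electronic energy, the cyclobutyl member one of -10.4 kcal/mol, 0.3 kcal/mol from each other: no lower member is named. Taken in free energy, the reaction energy is -10.7 kcal/mol in the ethoxycarbonyl member's case and -12.2 kcal/mol in the cyclobutyl member's; the cyclobutyl member's reaction energy is the lower of the two, by 1.5 kcal/mol. On paper, the cyclobutyl member's reaction forwards and the ethoxycarbonyl member's backwards add up to an exchange, whose energy is the cyclobutyl member's reaction energy less the ethoxycarbonyl member's. On going from electronic energy to free energy the reaction energy of the ethoxycarbonyl member shifts by -0.6 kcal/mol, the one of the cyclobutyl member by -1.8 kcal/mol; with its sign, the difference is -0.3 kcal/mol before and -1.5 kcal/mol after the change, 1.2 kcal/mol apart. From 264 reactions of this class 313 pairs were formed and counted: one reaction energy shifts by 1.5 kcal/mol and a pair's difference by 0.4 kcal/mol (median sizes); in eight pairs out of ten the difference changes by 1.0 kcal/mol at most; of 232 pairs with a lower member in electronic energy, that member is still the lower in free energy in 198, the other one in none, and the call is too close in 34; this pair is one of the pairs counted for the class. Given a further pair from this class, carry the difference in electronic energy over unchanged; eight times out of ten the difference in free energy lies within 1.0 kcal/mol of that; in 198 of the 232 ranked pairs the lower member stays the same; for a single reaction energy the median shift is 1.5 kcal/mol: at least twice a difference's 0.4 kcal/mol; agreement between the two settings is counted; the accuracy of the harmonic treatment is a separate matter. Carried over unchanged, this pair's difference would be off by 1.2 kcal/mol, outside the 1.0 kcal/mol allowed; the call is too close in electronic energy; in free energy the lower reaction energy belongs to the cyclobutyl member.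

How often such an estimate holds was counted on some computed cases of the class; for further cases it may hold less often.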